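The ring of six atoms in which the bonds change comes out of this reaction: `O=S(=O)(c1ccccc1)/[CH:8]=[CH:9]/[CH:5]=[CH2:3].N#C[C:4]#[C:2]C#N>>N#C[C:4]1=[C:2](C#N)[C@H:8](S(=O)(=O)c2ccccc2)[CH:9]=[CH:5][CH2:3]1`. As drawn, from left to right, this step is a Diels-Alder reaction with an alkyne as the dienophile.

I walk around that ring atom by atom. C3 is the methylene end of the diene. C3 and C5 share a double bond. C5 is joined to C9 by a single bond. C9 and C8 share a double bond, and C8 carries the phenylsulfonyl group. C2 and C4 are the alkyne carbons, and each bears a cyano group.

Now I write down the changes. C3-C4 forms. C8-C2 forms. C5-C9 rises to a double bond. C3-C5 drops to a single bond. C9-C8 drops to a single bond. C4-C2 goes from triple to double as drawn. The product ring has six members, and it holds the two cyano groups on neighbouring carbons.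

That settles the structures. Three questions remain. How high is the climb to the saddle point? From which starting point do I count it? What happens to that number when the level or the medium changes?

I fix the convention now: unless something else is named, barriers are counted from the separated molecules and given in electronic energy, in the gas phase, at ωB97M-V/def2-TZVP//B3LYP-D3(BJ)/def2-SVP. On that footing the calculation gives a 21.8 kcal/mol barrier in electronic energy above the separated molecules at ωB97M-V/def2-TZVP//B3LYP-D3(BJ)/def2-SVP in the gas phase.

Next, the starting point. The same saddle point also carries a 25.6 kcal/mol barrier in electronic energy above the complex of the two partners at ωB97M-V/def2-TZVP//B3LYP-D3(BJ)/def2-SVP in the gas phase.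

How far apart do the two zeros lie at the level of the geometries? Counted from the complex of the two partners the barrier in electronic energy at B3LYP-D3(BJ)/def2-SVP in the gas phase is 5.6 kcal/mol higher than counted from the separated molecules. The depth of the complex is no sharp number here: in a double-zeta basis close partners borrow each other's basis functions, and that lowers both the complex and the transition state by a few kcal/mol against the separated molecules.

Now the level. I keep all geometries fixed and change only the energy calculation. The barrier in electronic energy above the separated molecules in the gas phase, always with the saddle point and the minima on both sides as optimised at B3LYP-D3(BJ)/def2-SVP, comes to 15.7 kcal/mol at B3LYP-D3(BJ)/def2-SVP, 14.7 kcal/mol at B3LYP-D3(BJ)/6-31G(d), 20.4 kcal/mol at M06-2X/6-311+G(d,p), 23.1 kcal/mol at ωB97X-D/def2-TZVP and 21.8 kcal/mol at ωB97M-V/def2-TZVP.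

I set each one against the geometry's own level, one by one. Set against B3LYP-D3(BJ)/def2-SVP, B3LYP-D3(BJ)/6-31G(d)//B3LYP-D3(BJ)/def2-SVP moves the barrier, counted from the separated molecules, by 1.0 kcal/mol: the two values count as about the same; both barriers are in electronic energy in the gas phase. On to the next pairing. Set against B3LYP-D3(BJ)/def2-SVP, M06-2X/6-311+G(d,p)//B3LYP-D3(BJ)/def2-SVP raises the barrier, counted from the separated molecules, by 4.7 kcal/mol; both barriers are in electronic energy in the gas phase. One pairing remains. Set against B3LYP-D3(BJ)/def2-SVP, ωB97X-D/def2-TZVP//B3LYP-D3(BJ)/def2-SVP raises the barrier, counted from the separated molecules, by 7.4 kcal/mol; both barriers are in electronic energy in the gas phase.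

Last comes the medium. I have four continuum settings, in two pairs. The barrier, counted from the separated molecules, moves by 0.9 kcal/mol on the way from the gas phase into a conductor-like polarizable continuum model of toluene, at B3LYP-D3(BJ)/def2-SVP, in electronic energy: the two values count as about the same. The barrier, counted from the separated molecules, moves by 0.5 kcal/mol on the way from the gas phase into the SMD (solvation model based on density) continuum model of toluene, at B3LYP-D3(BJ)/def2-SVP, in electronic energy: the two values count as about the same. Now the other solvent. The barrier, counted from the separated molecules, falls by 1.8 kcal/mol on the way from the gas phase into a conductor-like polarizable continuum model of acetonitrile, at B3LYP-D3(BJ)/def2-SVP, in electronic energy. The barrier, counted from the separated molecules, falls by 2.7 kcal/mol on the way from the gas phase into the SMD (solvation model based on density) continuum model of acetonitrile, at B3LYP-D3(BJ)/def2-SVP, in electronic energy.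

Where does the step lead? The step has a -65.5 kcal/mol reaction energy in electronic energy between the minima at the two ends of the path at B3LYP-D3(BJ)/def2-SVP in the gas phase. The path ends with a -67.5 kcal/mol reaction energy in electronic energy between the minima at the two ends of the path at ωB97M-V/def2-TZVP//B3LYP-D3(BJ)/def2-SVP in the gas phase.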